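To get from the left side to the right side of `c1cc(/[CH:9]=[CH:3]/[CH2:1][B:5]2OCCO2)ccn1>>c1cc([C@@H:9]([CH:3]=[CH2:1])[B:5]2OCCO2)ccn1`, the bond B5-C9 has to form and the bond B5-C1 has to break. As drawn, from left to right, this step is a 1,3-borotropic shift of an allylboron compound.

Start with the left side. The nitrogen ring is joined to C9, C9 is joined to C3 by a double bond, C3 is joined to C1, and C1 is a methylene group holding boron. B5 stands in the ring with the two oxygens on both sides of the arrow. The ring with the two oxygens has five atoms, and the ring with the nitrogen has six.

On the right side, C9 holds both the nitrogen ring and boron, and C1 has become a terminal methylene carbon with no bond to boron. C3 keeps its one hydrogen and stands in the middle of the chain on both sides. The three carbons C1, C3 and C9 stay joined in one chain, so boron moves from one end of the chain to the other. Drawn that way, C1-C3 rises to a double bond and C3-C9 drops to a single bond. The right side also has a stereocentre at C9. Nothing else in the drawing changes: the oxygens, the carbons between them and the nitrogen ring keep their bonds.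

To follow this in numbers, two conventions are needed. What follows is electronic energy at B3LYP-D3(BJ)/def2-SVP in the gas phase wherever nothing else is named, with each barrier counted from the minimum at the reactant end of the path. By bond order is meant the Wiberg bond order in the IAO basis, by charge the IAO charge.

The bond to watch on the boron's old carbon is B5-C1, and the bond to watch on the ring-bearing carbon is B5-C9. 3% into the stretch of the path in which the bonds change, the electronic energy at B3LYP-D3(BJ)/def2-SVP in the gas phase stands at 17.5 kcal/mol above the minimum at the reactant end of the path; B5-C9 is 2.50 Å long (bond order 0.08), B5-C1 is 1.58 Å long (0.91).

Where does the transition state lie? The transition state comes at 51% of the stretch of the path in which the bonds change.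

How high does it stand above the left-hand structure? The calculation finds a barrier in electronic energy above the minimum at the reactant end of the path at B3LYP-D3(BJ)/def2-SVP in the gas phase that comes to 41.7 kcal/mol. Next to it stands a barrier in electronic energy above the minimum at the reactant end of the path at ωB97M-V/def2-TZVP//B3LYP-D3(BJ)/def2-SVP in the gas phase that comes to 40.2 kcal/mol.

How much of the change in B5-C9 and B5-C1 has happened at the transition state? The two forming and breaking bonds have made 54% of their change in bond order at the transition state, on average: by that measure (under 40% early, over 60% late) it is central; where it lies on the way, in per cent of the stretch, is another measure. The path has a single stage.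

Back to B5, C9 and C1, and the two labels to read again are B5-C9 and B5-C1. 75% into the stretch of the path in which the bonds change, the electronic energy at B3LYP-D3(BJ)/def2-SVP in the gas phase stands at 32.9 kcal/mol above the minimum at the reactant end of the path; B5-C9 is 1.61 Å long (bond order 0.78), B5-C1 is 2.28 Å long (0.17). At 75% of that stretch the path is not yet at its end: the energy there lies 26.9 kcal/mol above the minimum at the product end of the path. The step has a reaction energy of 6.0 kcal/mol in electronic energy between the minima at the two ends of the path at B3LYP-D3(BJ)/def2-SVP in the gas phase.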